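At the reactant end of the path stands the open chain `C[CH2:4][C:9](=O)[C:3](N)=[C:6]=N`. The carbonyl carbon C9 carries the ethyl group through its methylene carbon C4 and is joined on its other side to C3. C3 bears the amino group and is doubly bonded to C6, which in turn is doubly bonded to a terminal nitrogen. The product `[H]/N=[C:6]1\[C:9](=O)[C:3]1(N)[CH2:4]C` is a ring of three carbons, C3, C6 and C9. The carbonyl group still sits on C9, C6 carries an exocyclic imine, and C3 holds both the amino group and the ethyl group.

A reading of the two drawings gives the list of changes. C9-C6 forms and closes the ring. C4-C9 breaks, and C4-C3 forms, so the ethyl group moves from the carbonyl carbon to its neighbour. C3-C6 drops to a single bond. The reacting atoms C4, C9, C3 and C6 form a ring of four atoms at the transition state.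

Three questions are open. Do ring closure and ethyl shift happen in one passage over a single summit, or with a stop between them? In which sequence do the bonds change? Where on the way does the summit lie, and how high is it?

Two conventions are needed for following the path. For the energies, the level is B3LYP-D3(BJ)/def2-SVP in the gas phase and the energies are given in electronic energy, unless something else is named; a barrier is counted from the minimum at the reactant end of the path. For the bonds, by bond order is meant the Wiberg bond order in the IAO basis.

The place to look near the start of the stretch is the gap between C9 and C6, set against the two bonds of the migrating methylene carbon: 3% into the stretch of the path in which the bonds change, the electronic energy at B3LYP-D3(BJ)/def2-SVP in the gas phase stands at 47.2 kcal/mol above the minimum at the reactant end of the path; C4-C3 is 2.41 Å long (bond order 0.01), C9-C6 is 1.94 Å long (0.19), C4-C9 is 1.52 Å long (0.96).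

The next thing to watch is the ethyl group itself, namely how C4 stands between the carbon it leaves and the carbon it goes to, once the ring bond is in place. The calculation gives a point in the middle of the stretch for this: 50% into that stretch the energy stands at 75.5 kcal/mol; C4-C3 is 2.26 Å long (bond order 0.25), C9-C6 is 1.52 Å long (0.85), C4-C9 is 1.95 Å long (0.39).

As for the sequence of ring closure and ethyl arrival, along the path C9-C6 changes before C4-C3. For ring closure and ethyl departure, along the path C9-C6 changes before C4-C9. On the question of a stop on the way, the path has a single stage.

The location of the summit comes next: the transition state lies at 44% of the stretch of the path in which the bonds change. For its height the calculation gives a barrier of 76.1 kcal/mol in electronic energy above the minimum at the reactant end of the path at B3LYP-D3(BJ)/def2-SVP in the gas phase. A single-point energy on the same geometries gives a barrier of 76.5 kcal/mol in electronic energy above the minimum at the reactant end of the path at ωB97M-V/def2-TZVP//B3LYP-D3(BJ)/def2-SVP in the gas phase.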